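`[CH2:2]=[N+:3]=[N-:8].COC(=O)[C:1]#[C:9]C(F)(F)F`

On one side of the drawing stands an alkyne with a different group on each end: C1 carries a methyl ester and C9 carries a trifluoromethyl group. On the other side stands diazomethane, a chain of three atoms. Its carbon C2 bears two hydrogens and is bonded to the central nitrogen N3, which has the formal plus charge, and the terminal nitrogen N8 has the formal minus charge. Written out, the reaction is `[CH2:2]=[N+:3]=[N-:8].COC(=O)[C:1]#[C:9]C(F)(F)F>>COC(=O)[C:1]1=[C:9](C(F)(F)F)[N:8]=[N:3][CH2:2]1`.

Follow the atoms through that drawing. The methylene carbon C2 ends up bonded to C1, the carbon with the ester, and the terminal nitrogen N8 ends up bonded to C9, the carbon with the trifluoromethyl group. So C2-C1 and N8-C9 are the two new bonds. The alkyne's two ends differ, so the partners can join in two ways, and the drawing shows the one with the methylene carbon on the ester end.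

Each alkyne carbon starts with two neighbours and gains a third. C1-C9 drops to a double bond, and C2-N3 drops to a single bond. The product has a ring of five atoms, running C1, C9, N8, N3, C2 and back to C1, and it is drawn with no formal charges. C2 is now a ring methylene that still has both its hydrogens. No hydrogen changes place, and the product holds every atom of both partners. The ester group and the three carbon-fluorine bonds stay as they are. At the transition state the reacting atoms form a ring of five atoms. How high is the barrier to reach it?

Energies are electronic, at B3LYP-D3(BJ)/def2-SVP; the barrier is counted from the complex of the two partners; each number in a solvent rests on single points at the gas-phase geometries and is set against the gas phase; 0.5 kcal/mol or less counts as about the same. The calculation gives this ring closure a barrier of 11.0 kcal/mol in the gas phase. Acetonitrile lowers the barrier by 1.6 kcal/mol in the conductor-like model and lowers it by 1.6 kcal/mol in SMD. Toluene lowers the barrier by 0.8 kcal/mol in the conductor-like model and lowers it by 0.6 kcal/mol in SMD. In the conductor-like model the barrier comes out 0.8 kcal/mol lower in acetonitrile than in toluene. By charge is meant the IAO charge. The labelled atoms are the methylene carbon C2, the two diazo nitrogens N3 and N8, and the two alkyne carbons C1 and C9; at them C2-C1 and N8-C9 form, C2-N3 drops to a single bond and C1-C9 drops to a double bond. Signs aside, the labelled atoms bear 0.18 e less charge at the transition state than at the reactant end of the path. In every 100 steps computed alike whose labelled atoms bear over 0.10 e less charge, signs aside, at the transition state, acetonitrile in the conductor-like model lowers the barrier in 31, raises it in 33 and leaves it about the same in 36: this step belongs to the 31 with the lower barrier; in SMD acetonitrile lowers this step's barrier.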